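In `[CH:2]#[N+:1][CH2-:7].C[C:9]#[C:8]c1ccccc1Cl>>C[C:9]1=[C:8](c2ccccc2Cl)[CH2:7][N:1]=[CH:2]1`, a methyl group sits on C9 and an ortho-chlorophenyl group on C8, the two carbons of the alkyne triple bond. The step drawn here, read from left to right, is a 1,3-dipolar cycloaddition of a nitrile ylide to an alkyne.

What does the other partner carry at its reacting atoms? The nitrile ylide `[CH:2]#[N+:1][CH2-:7]` ends in C2, which bears one hydrogen, and in C7, a methylene end with a formal negative charge. N1 links these two carbons and has a formal positive charge.

Where does the chlorine stand in the alkyne `C[C:9]#[C:8]c1ccccc1Cl`? It sits on the benzene ring carbon next to the one bonded to C8.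

Which new bonds join the partners? Two: C2-C9 forms between the hydrogen-bearing end of the ylide and the methyl-bearing alkyne carbon, and C7-C8 forms between the methylene end and the aryl-bearing alkyne carbon.

What do the multiple bonds become? C9-C8 is a triple bond in the alkyne and a double bond in the product. The triple bond from nitrogen to C2 in the ylide is drawn double there as well.

What ring results? The product `C[C:9]1=[C:8](c2ccccc2Cl)[CH2:7][N:1]=[CH:2]1` has a five-membered ring of N1, C2, C9, C8 and C7, and C7 is its one atom with no double bond.

One level serves throughout, B3LYP-D3(BJ)/def2-SVP, and the energies are electronic; a barrier is counted from the separated molecules; nothing was optimised in a solvent model: the gas-phase geometries are kept, and the energy in such a model is computed on them as they are. The barrier of this step is 6.0 kcal/mol in the gas phase, 7.4 kcal/mol in a conductor-like polarizable continuum model of toluene: a change of +1.4 kcal/mol. Taking the 305 counted steps of the class together, the same change of medium shifts the barrier by +1.0 kcal/mol in the median, and by +0.6 kcal/mol to +1.4 kcal/mol in eight of ten; this step is one of the counted; it lies at the upper edge of that span. For a further step that belongs to this class, the class's rule gives that step's barrier in the conductor-like model of toluene as the one in the gas phase plus 1.0 kcal/mol; the margin on that is 0.4 kcal/mol, the span's greatest distance from the median; the margin speaks of the shift alone and leaves open whether the continuum model is right. Carried out on this step, the rule gives 6.0 kcal/mol plus 1.0 kcal/mol, that is 7.0 kcal/mol; the barrier computed in the conductor-like model of toluene is 7.4 kcal/mol, so that 0.4 kcal/mol lies between the two, inside the margin; without the 1.0 kcal/mol of the rule the gap is 1.4 kcal/mol.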